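The forecaster could see the structures, the bonds that change, the level and the medium. It could see no number of the calculation. I start from the same place, with the step as drawn: `FC(F)(F)[C@H:2]([C@H:7](F)[CH:3]=[CH2:9])[CH:6]=[CH2:5]>>FC(F)(F)/[CH:2]=[CH:6]/[CH2:5][CH2:9]/[CH:3]=[CH:7]\F`. As drawn, from left to right, this step is a Cope rearrangement.

I read the reactant atom by atom. C2 carries the trifluoromethyl group and is joined to C6, and C6 is double-bonded to C5. C7 carries a fluorine and is joined to C3, and C3 is double-bonded to C9. C2 and C7 are joined by a single bond. Now the bookkeeping, and I commit to it. C7-C2 breaks. C9-C5 forms, joining the two alkene ends. C3-C7 rises to a double bond, and so does C2-C6. C9-C3 drops to a single bond, and so does C6-C5. Both substituents sit on the carbons of the bond that breaks. That is all the drawing gives me.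

Next I follow the forecaster's reasoning. The forecaster reasoned that both groups could help carry partial radical character on their carbons. It expected such groups to give a looser saddle point, with the old bond well stretched and the new bond lagging. The forecaster pictured two allyl fragments in loose contact. The forecaster argued that the two neighbouring groups would find relief as C7-C2 lengthens. That relief should bring the barrier somewhat under that of the unsubstituted diene. The forecaster expected more substituted alkenes in the product and a step that releases energy. That should nudge the saddle point toward the reactant. The substituents should nudge it toward a looser, lopsided shape. The forecaster concluded that the saddle point would be central. It thought the breaking bond would be longer than the forming bond.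

Now I turn to the calculation. Unless the sentence names something else, read every energy as electronic energy at B3LYP-D3(BJ)/def2-TZVP on geometries from B3LYP-D3(BJ)/def2-SVP in the gas phase and every barrier as measured from the reactant at its lowest located minimum. The path has a single stage.

The climb comes first. The calculation gives a 31.4 kcal/mol barrier at B3LYP-D3(BJ)/def2-TZVP//B3LYP-D3(BJ)/def2-SVP in the gas phase, in electronic energy, above the reactant at its lowest located minimum. The blind forecast of 30.0 kcal/mol for the barrier in electronic energy above the reactant at its lowest located minimum at B3LYP-D3(BJ)/def2-TZVP//B3LYP-D3(BJ)/def2-SVP in the gas phase turned out 1.4 kcal/mol too low, which counts as a hit.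

I take the new bond next. It ends as C9-C5 measuring 1.55 Å at the product end of the path. On the way there, the optimised structure has C9-C5 measuring 2.13 Å at the transition state. The forecast of 2.05 Å for C9-C5 turned out 0.08 Å too short, which counts as a hit.

Then the bond that breaks. The path opens with C7-C2 measuring 1.54 Å at the reactant end of the path. The saddle point has C7-C2 measuring 2.09 Å at the transition state. The forecast of 2.15 Å for C7-C2 turned out 0.06 Å too long, which counts as a hit. Side by side, C9-C5 at the transition state, 2.13 Å, is longer than C7-C2, 2.09 Å.

Lengths alone leave one question open: how far has each bond come? The charges are IAO charges and the bond orders are of Wiberg's kind, in the IAO basis, at B3LYP-D3(BJ)/def2-SVP. The saddle point carries a bond order of 0.43 for C9-C5 at the transition state and a bond order of 0.45 for C7-C2. C9-C5 has covered 44% of the way to its product bond order. C7-C2 has covered 53% of the way to its product bond order. On average the two forming and breaking bonds stand at 49% of their change in bond order.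

I check the remaining bonds of the ring as well. The two old double bonds stand at a bond order of 1.46 for C9-C3 and a bond order of 1.48 for C6-C5. The two drawn single bonds that become double stand at a bond order of 1.38 for C3-C7 and a bond order of 1.38 for C2-C6. For the step as a whole I get a synchronicity of 0.91 at the transition state.

That leaves the position of the saddle point on the path. The blind forecast that the transition state would be central holds: the saddle point is central.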